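One bond has to be made and one broken in `c1cccc(c1)[C@H](C1CC1)c1[c:7](oc2c(CCCC2)c1=O)[O-:5].C(=C)[CH2:3][Br:8]>>C1CCc2o[c:7]([O:5][CH2:3]C=C)c(c(=O)c2C1)[C@H](c1ccccc1)C1CC1.[Br-:8]`: O5-C3 forms and C3-Br8 breaks. In kind, the step is a substitution of halide by an aryloxide. In the substrate the formal negative charge sits on O5, which is bonded to C7, and in the allyl bromide C3 carries Br8 beside the alkene. In the product O5 links C7 to C3, and bromide stands apart as an anion.

How high is the barrier of this step? In which kind of energy is it quoted, and from which zero is it counted? Does the figure stay the same when either choice changes?

All energies here keep to the setting: gas-phase electronic energy, with barriers counted from the separated molecules, save where noted. A neural network potential named OrbMol v2 provided coordinates and energies. In this setting the saddle point of this step carries a barrier of 7.2 kcal/mol above the isolated molecules, in electronic energy. One initial conformer stands behind the barrier.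

The next question concerns the kind of energy. The treatment of low modes after Grimme gives each vibration an entropy between that of a harmonic oscillator and that of a free rotor, closer to the rotor the softer the vibration, while zero-point energy and enthalpy stay harmonic. With that treatment the same saddle point carries a barrier of 21.1 kcal/mol above the separated molecules, in free energy (298 K and 1 atm, low modes treated after Grimme). Free energy in place of electronic energy raises the barrier from the isolated molecules by 13.9 kcal/mol.

The zero remains open. The isolated molecules are one choice; the minimum formed by the substrate and the allyl bromide in contact is another. Seen from that minimum, the saddle point carries a barrier of 18.8 kcal/mol above the partners' complex, in electronic energy. The electronic barrier is 11.6 kcal/mol higher from the complex of the two partners than from the separate molecules. The remaining figure for this one saddle point is a barrier of 19.6 kcal/mol above the partners' complex, in free energy. The potential was built to copy ωB97M-V in def2-TZVPD.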